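B: Where between reactant and product does the transition state of this step lie?

A: Start from the drawing: `C[C:6](=[CH2:4])[CH-:1][N+:7](c1cccc(C#N)c1)=[CH2:5]>>C[C:6]1=[CH:1][N:7](c2cccc(C#N)c2)[CH2:5][CH2:4]1`. As drawn, from left to right, this step is a 1,5-electrocyclisation of a C-vinyl azomethine ylide.

B: Which bonds have to change?

A: C5 and C4 are the two methylene ends of the chain, and C5-C4 forms. That closes a ring of five atoms: C6, C1, N7, C5 and C4. In the same step N7-C5 drops to a single bond, C6-C4 drops to a single bond, and C1-C6 rises to a double bond.

B: What sits on those atoms?

A: C6 carries a methyl group. N7 carries the phenyl ring with its cyano group, meta to the nitrogen. C1 has one hydrogen and bears the formal negative charge, while N7 bears the formal positive one. The product has no formal charges.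

B: How close are the two methylene ends at the saddle point?

A: The optimised saddle point has C5-C4 measuring 2.53 Å at the transition state; the path ends with C5-C4 measuring 1.55 Å at the product end of the path. For the bonding, by bond order is meant the Wiberg bond order in the IAO basis, by charge the IAO charge, at B3LYP-D3(BJ)/def2-SVP.

B: How far has C5-C4 come on that measure?

A: C5-C4 has made 30% of its change in bond order at the transition state, and the structure shows C5-C4 with a bond order of 0.41.

B: And the three bonds that shift their order?

A: Here the calculation has C1-C6 with a bond order of 1.45, N7-C5 with a bond order of 1.27 and C6-C4 with a bond order of 1.45. Along the path the bonds change in one stage.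

B: Does charge gather at either end of the new bond?

A: One end shows a charge of -0.34 e on C5 at the reactant end of the path and a charge of -0.28 e on C5 at the transition state. The other end shows a charge of -0.36 e on C4 at the reactant end of the path and a charge of -0.35 e on C4 at the transition state.

B: Back to my opening question: where does it lie?

A: The transition state is early.

B: How high is the climb?

A: Unless something else is named, an energy here is an electronic energy at ωB97M-V/def2-TZVP on geometries from B3LYP-D3(BJ)/def2-SVP in the gas phase, and a barrier is counted from the reactant at its lowest located minimum. The step costs a 7.9 kcal/mol barrier in electronic energy above the reactant at its lowest located minimum at ωB97M-V/def2-TZVP//B3LYP-D3(BJ)/def2-SVP in the gas phase.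

B: And where does it end?

A: The calculation closes the step with a reaction energy of -51.8 kcal/mol in electronic energy between the separate, relaxed molecules of the two sides at ωB97M-V/def2-TZVP//B3LYP-D3(BJ)/def2-SVP in the gas phase.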